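`C[O:5][C:7](C)(C)[CH:1](N)[C:2]#N`

Both molecules carry a methoxy group on C7, a carbon that also bears two methyl groups, and C7 is joined to C1, which holds the cyano group through C2. The amino member, `C[O:5][C:7](C)(C)[CH:1](N)[C:2]#N`, has an amino group on C1. The hydrogen member, `COC(C)(C)CC#N`, has a hydrogen in that place. Nothing else differs.

Each molecule splits into an alkene part and methyl cyanate, as in `C[O:5][C:7](C)(C)[CH:1](N)[C:2]#N>>C[C:7](C)=[CH:1]N.C[O:5][C:2]#N`. O5 leaves C7 and bonds to C2: O5-C2 forms, C7-O5 breaks, C1-C2 breaks, and C7-C1 rises to a double bond. The reacting atoms form a ring of four atoms at the transition state. The one change therefore sits directly on a reacting atom, C1, which loses its bond to C2.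

What should the amino group do to the barrier? The forecaster reasoned that C1 would have to supply electron density to C2 and also feed positive charge at C7. For the hydrogen member it expected only a poor push from the C1-C2 sigma bond and a high barrier. With the amino group it expected the nitrogen lone pair to donate into C1 as C1-C2 stretches. The forecaster concluded that the amino member would have the lower barrier, and it also guessed a size for the gap.

Energies are given in electronic energy at ωB97M-V/def2-TZVP//B3LYP-D3(BJ)/def2-SVP in the gas phase, unless something else is named, and a barrier is counted from the minimum at the reactant end of the path. The blind forecast that the amino member would have the lower barrier holds: the barrier in electronic energy above the minimum at the reactant end of the path at ωB97M-V/def2-TZVP//B3LYP-D3(BJ)/def2-SVP in the gas phase for the hydrogen member, 76.0 kcal/mol, is higher than that for the amino member, 69.3 kcal/mol. On the size of the gap, the blind forecast of 6.0 kcal/mol for the gap by which the amino member would lie below the other, both barriers taken in electronic energy above the minimum at the reactant end of the path at ωB97M-V/def2-TZVP//B3LYP-D3(BJ)/def2-SVP in the gas phase, came out 0.7 kcal/mol too small, which counts as a hit. In the calculation, the barrier in electronic energy above the minimum at the reactant end of the path at ωB97M-V/def2-TZVP//B3LYP-D3(BJ)/def2-SVP in the gas phase of the amino member lies 6.7 kcal/mol below that of the hydrogen member.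

How far has each bond come at the transition state? The bond orders are of Wiberg's kind, in the IAO basis, at B3LYP-D3(BJ)/def2-SVP. The amino group stands on C1. The bond to ask about next is C1-C2. At the transition state of the amino member, C1-C2 is less advanced than C7-O5, and O5-C2 is further along than C1-C2 at the transition state of the amino member. O5-C2 is further along than C1-C2 at the transition state of the hydrogen member, and C7-O5 is further along than C1-C2 at the transition state of the hydrogen member.

That leaves the two bonds at O5. C7-O5 and O5-C2 are about equally far along at the transition state of the amino member, and C7-O5 and O5-C2 are about equally far along at the transition state of the hydrogen member. Set side by side, the two members are about the same in the O5-C2 distance, the C1-C2 distance, the C7-O5 distance, the share of its change in bond order that O5-C2 has made, the share of its change in bond order that C1-C2 has made and the share of its change in bond order that C7-O5 has made, all at the transition state. Along the path, the transition state is central in both members.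

Where does the step end? The reaction energy in electronic energy between the minima at the two ends of the path at ωB97M-V/def2-TZVP//B3LYP-D3(BJ)/def2-SVP in the gas phase for the hydrogen member, 29.4 kcal/mol, is higher than that for the amino member, 22.3 kcal/mol.

One further pair of barriers remains. The amino member has a barrier for the amino member of 62.7 kcal/mol in electronic energy above the minimum at the reactant end of the path at B3LYP-D3(BJ)/def2-SVP in the gas phase. The hydrogen member has a barrier for the hydrogen member of 68.3 kcal/mol in electronic energy above the minimum at the reactant end of the path at B3LYP-D3(BJ)/def2-SVP in the gas phase.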